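The bonds to be made and broken can be read from the labels of this reaction: `O=c1o[cH:5][cH:6][cH:7][cH:3]1.COC(=O)[C:8](NC(C)=O)=[CH2:1]>>COC(=O)[C@@:8]1(NC(C)=O)[C@@H:3]2C(=O)O[C@@H:5]([CH:6]=[CH:7]2)[CH2:1]1`. As drawn, from left to right, this step is a Diels-Alder reaction of a 2-pyrone with an alkene.

Two bonds have to be made, C3-C8 and C5-C1, and neither molecule loses an atom or a group between left and right. One partner, `O=c1[cH:3][cH:7][cH:6][cH:5]o1`, is a six-membered ring of five carbons and one oxygen. The ring oxygen is joined to C5 on one side and to the carbonyl carbon on the other, and that carbonyl carbon is joined to C3. The remaining ring atoms run C3, C7, C6, C5, and each of these four carbons bears one hydrogen. Written with localised double bonds, the ring has them at C3-C7 and C6-C5, with a single bond at C7-C6. The other partner, `[CH2:1]=[C:8](NC(C)=O)C(=O)OC`, is a terminal alkene with its double bond at C8-C1. C1 is a methylene end with two hydrogens. C8 bears no hydrogen; it carries a methyl ester group and an acetamido group attached through its nitrogen.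

In the same step, C8-C1, C3-C7 and C6-C5 each drop to a single bond, and C7-C6 rises to a double bond. The product is a bicyclic lactone. Its new ring is a six-membered carbocycle of C3, C7, C6, C5, C1 and C8, bridged across C3 and C5 by the lactone unit. C8 is now a quaternary carbon, C3 now bears C8, and C5 now bears C1 beside the oxygen.

The geometries come from B3LYP-D3(BJ)/def2-SVP; the barriers, electronic energies in the gas phase, count from the separated molecules. At B3LYP/def2-SVP this step's barrier is 21.2 kcal/mol, at B3LYP-D3(BJ)/def2-SVP 8.3 kcal/mol: a move by -12.9 kcal/mol. Of its class 42 steps are computed alike: for them that move has a median of -12.5 kcal/mol, and eight of ten lie between -13.6 kcal/mol and -11.2 kcal/mol: this step lies inside that span. Add the class's median to a barrier at B3LYP/def2-SVP: in eight of ten or more of these steps the sum lay within 1.3 kcal/mol of the barrier at B3LYP-D3(BJ)/def2-SVP; on a next step of the class allow for as much. For this step the sum is 8.7 kcal/mol and the barrier at B3LYP-D3(BJ)/def2-SVP 8.3 kcal/mol: 0.4 kcal/mol apart, within the allowance; taken as it is, the barrier at B3LYP/def2-SVP misses that at B3LYP-D3(BJ)/def2-SVP by 12.9 kcal/mol; this step is itself among the 42 steps counted.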